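Two groups flank the double bond of the reactant `C1CCC(/[CH:4]=[CH:8]/[CH2:3][SiH3:7])C1`. C4, at one end of that bond, bears a hydrogen and a cyclopentyl ring of five carbons with no further substituent. C8, at the other end, bears a hydrogen and the methylene carbon C3. C3 in turn carries the silyl group, whose silicon atom Si7 has three hydrogens and C3 as its one carbon neighbour. The double bond is drawn trans, with the cyclopentyl ring and C3 across it from each other, and the molecule as drawn has no stereocentre. The step as drawn leads to the isomer `C1CCC([C@@H:4]([SiH3:7])[CH:8]=[CH2:3])C1`. The step drawn here, read from left to right, is a 1,3-silyl shift of an allylsilane.

The three carbons C3, C8 and C4 form the chain over which the change takes place, and silicon is the one heavy atom that changes its partner. The Si7-C3 bond breaks. The Si7-C4 bond forms, joining silicon to the carbon at the far end of the chain. C3-C8 rises to a double bond. C8-C4 drops to a single bond. C8 remains the middle atom of the chain, bonded to C3 and C4 throughout and keeping its hydrogen. The bonds of the cyclopentyl ring and the three silicon-hydrogen bonds stay as they are in the drawing. New in the product are a terminal vinyl group, made of C8 and the methylene end C3, and a stereocentre at C4, which now bears the silyl group, the cyclopentyl ring, a hydrogen and C8, with one configuration drawn.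

B3LYP-D3(BJ)/def2-SVP, gas phase, for energies, geometries and harmonic frequencies alike; in this class one molecule passes through the saddle point, and both barriers count from the reactant at its lowest located minimum. Zero-point energy is what a molecule's vibrations keep at absolute zero; a barrier takes in its change from starting point to saddle point. A correction of -1.0 kcal/mol leads from 51.0 kcal/mol in electronic energy to 50.0 kcal/mol with zero-point energy. In the 145 reactions counted for this class the median correction is -1.1 kcal/mol, four in five from -1.3 kcal/mol to -0.9 kcal/mol. What to try on a further reaction of the class: take off 1.1 kcal/mol, allow a margin of 0.2 kcal/mol; at least four cases in five stayed inside that. For this reaction the median correction gives 49.9 kcal/mol, the computed barrier 50.0 kcal/mol: a gap of 0.1 kcal/mol, inside the margin.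

How often such an estimate holds was counted on some computed cases of the class; for further cases it may hold less often.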